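`[CH:1]#[N+:3][NH-:6].C[C:5](C)=[CH:4]C=O`

Two methyl groups sit on C5 and an aldehyde group sits on C4 of the alkene in `[CH:1]#[N+:3][NH-:6].C[C:5](C)=[CH:4]C=O>>C[C:5]1(C)[NH:6][N:3]=[CH:1][C@@H:4]1C=O`.

The step drawn here, read from left to right, is a 1,3-dipolar cycloaddition of a nitrile imine to an alkene.

What is each molecule? The nitrile imine `[CH:1]#[N+:3][NH-:6]` has one hydrogen on C1 and a triple bond C1-N3; N3 carries the formal positive charge, and N6 carries one hydrogen and the formal negative charge. The alkene `C[C:5](C)=[CH:4]C=O` has one hydrogen on C4 and none on C5.

Which bonds change? Two bonds form: C1-C4 joins the carbon end of the nitrile imine to the hydrogen-bearing alkene carbon, and N6-C5 joins its nitrogen end to the carbon with the methyl groups. C4-C5 drops to a single bond, and C1-N3 is drawn double in the product `CC1(C)NN=C[C@@H]1C=O`.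

What does the product look like? C1, N3, N6, C5 and C4 make up a five-membered ring as drawn, and the formal charges are gone.

No structure was relaxed in a solvent model: each such model acts on the gas-phase geometries as they are; as its zero a barrier has the separated molecules; one level serves throughout, B3LYP-D3(BJ)/def2-SVP, and the energies are electronic.

This step's barrier is 3.2 kcal/mol in the gas phase and 5.0 kcal/mol in a conductor-like polarizable continuum model of acetonitrile; that makes a shift of +1.8 kcal/mol.

Taking the 217 counted steps of the class together, a median shift of +2.2 kcal/mol is found, and a span of +1.4 kcal/mol to +3.0 kcal/mol for eight of ten; this step, itself counted, lies within that span.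

For a further step that belongs to this class, to get the barrier in the conductor-like model of acetonitrile, add 2.2 kcal/mol to the one in the gas phase, the margin being 0.8 kcal/mol, the span's greatest distance from the median; the margin takes up the spread of the shift: how near a continuum model comes to a real solvent is another matter.

Carried out on this step, the rule gives 3.2 kcal/mol plus 2.2 kcal/mol, that is 5.4 kcal/mol; the barrier computed in the conductor-like model of acetonitrile is 5.0 kcal/mol, so that 0.4 kcal/mol lies between the two, inside the margin; had nothing been added, 1.8 kcal/mol would lie between the two.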